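Notes to self on the fragmentation of `N[C:3](O)([CH2:8][OH:7])[C:4](=O)O`. On seeing the structures, the forecaster thought of a carboxyl group walking from a carbon to the oxygen next door. Here is what the drawing says, so I can find it again. C3 carries the amino group, a hydroxyl group, the carboxyl carbon C4 and the methylene carbon C8. C8 carries the hydroxyl oxygen O7. On the way to `[CH2:8]=[C:3](N)O` and `O=[C:4](O)[OH:7]`, the C4-O7 bond forms, the C3-C4 bond breaks, the C8-O7 bond breaks, and C3-C8 rises to a double bond. The labelled version is `N[C:3](O)([C:4](=O)O)[CH2:8][OH:7]>>N[C:3](O)=[CH2:8].O=[C:4](O)[OH:7]`. The reacting atoms C3, C4, O7 and C8 close a ring of four atoms at the saddle point.

Now the forecaster's chain of thought, shortened. The forecaster reasoned that a tight four-atom array with two bonds breaking and one forming should be costly. It reasoned that the amino and hydroxyl groups on C3 would spread out the positive charge growing there as C3-C4 lengthens, and that this should bring the cost below that of an unactivated shift of the same kind. The forecaster pictured the carboxyl fragment as carrying negative charge on its oxygens, so that it would be set up to attack O7. With no solvent to support separated charges, the forecaster still expected a barrier that is not small. For the geometry, the forecaster expected C3-C4 to be clearly stretched at the saddle point and expected C4-O7 to be only partly made. The forecaster judged that bond making and bond breaking would be comparably advanced, so it expected a central transition state.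

On to the calculation, geometry before energy. I start with the bond being made. The optimised saddle point has a C4-O7 distance of 1.57 Å at the transition state, to be set against a C4-O7 distance of 1.33 Å at the product end of the path. The blind forecast of 1.95 Å for C4-O7 at the transition state was 0.38 Å too long. Next the bond from C3 to the carboxyl carbon. In the starting minimum the calculation finds a C3-C4 distance of 1.55 Å at the reactant end of the path, and further on comes a C3-C4 distance of 1.88 Å at the transition state. On this second distance, the forecast of 2.15 Å for C3-C4 was 0.27 Å too long. The third bond of the ring is C8-O7. It goes from a C8-O7 distance of 1.39 Å at the reactant end of the path to a C8-O7 distance of 1.96 Å at the transition state.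

How far along are these bonds in terms of bond order? A convention to fix beforehand: charges are IAO charges and bond orders are Wiberg bond orders in the IAO basis, at B3LYP-D3(BJ)/def2-SVP. The two bonds to O7 come with a bond order of 0.68 for C4-O7 at the transition state and a bond order of 0.38 for C8-O7. The carbon-carbon bonds of the ring come with a bond order of 0.48 for C3-C4 and a bond order of 1.25 for C3-C8. Converted to progress, C4-O7 stands at 62% of its change in bond order, and C8-O7 stands at 62% of its change in bond order. For the remaining breaking bond, C3-C4 stands at 47% of its change in bond order. Averaged, the three forming and breaking bonds have made 57% of their change in bond order on average, and the same analysis returns a synchronicity of 0.91 at the transition state. As for the course of the path, the path has a single stage. Regarding where the saddle point lies along it, the blind forecast that the transition state would be central holds: the transition state is central.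

Energies come at the end of these notes. The convention for them: unless something else is named, an energy here is an electronic energy at ωB97M-V/def2-TZVP on geometries from B3LYP-D3(BJ)/def2-SVP in the gas phase, and a barrier is counted from the minimum at the reactant end of the path. Across the whole step the computed result is a reaction energy in electronic energy between the minima at the two ends of the path at ωB97M-V/def2-TZVP//B3LYP-D3(BJ)/def2-SVP in the gas phase that comes to -7.7 kcal/mol. The climb to the four-atom ring comes out as a 72.2 kcal/mol barrier in electronic energy above the minimum at the reactant end of the path at ωB97M-V/def2-TZVP//B3LYP-D3(BJ)/def2-SVP in the gas phase. For the height, the blind forecast of 42.0 kcal/mol for the barrier in electronic energy above the minimum at the reactant end of the path at ωB97M-V/def2-TZVP//B3LYP-D3(BJ)/def2-SVP in the gas phase was 30.2 kcal/mol too low.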